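What sits at the reacting atoms, read off the drawn reaction `N#C[C:2]1=[C:4](C#N)[C@:9]2(c3ccc(Cl)cc3)[CH:8]=[CH:10][C@H:3]1[CH2:5][CH2:7]2>>N#C[c:2]1[c:4](C#N)[c:9](-c2ccc(Cl)cc2)[cH:8][cH:10][cH:3]1.[CH2:5]=[CH2:7]`: a cyano group on C2, a second cyano group on C4, a para-chlorophenyl group on C9 and one hydrogen on C3. The step drawn here, read from left to right, is a retro-Diels-Alder loss of an alkene from a bicyclooctadiene to an arene. The reactant is a bicycle with two bridgeheads, C9 and C3, joined by three two-carbon bridges. One bridge is C4-C2, drawn double and carrying both cyano groups. Another is C10-C8, also drawn double, with one hydrogen on each carbon. The third is the saturated bridge C5-C7, two methylene carbons. Bridgehead C9 has four carbon neighbours: C4, C8, C7 and the ring carbon of the para-chlorophenyl group. Bridgehead C3 has C2, C10, C5 and its hydrogen. Each bridgehead therefore has a cyano-bearing neighbour: C4 on C9, C2 on C3. Two bonds break: C9-C7 and C3-C5, the two links from the bridgeheads to the saturated bridge. No bond forms between atoms that were unbonded in the reactant. C5-C7 rises to a double bond, and the two methylene carbons leave as ethene, `C=C`. Within the ring of C9, C4, C2, C3, C10 and C8, the four bonds C9-C4, C9-C8, C2-C3 and C3-C10 gain double-bond character. C4-C2 and C10-C8, drawn double in the reactant, become ring bonds of the arene. What is new in `N#C[c:2]1[cH:3][cH:10][cH:8][c:9](-c2ccc(Cl)cc2)[c:4]1C#N` is that benzene ring: C9 now bears the para-chlorophenyl group as a substituent on a ring carbon, next to the two cyano groups on C4 and C2. On geometries from B3LYP-D3(BJ)/def2-SVP throughout: electronic energies in the gas phase, with barriers from the reactant at its lowest located minimum. From B3LYP/def2-SVP to B3LYP-D3(BJ)/def2-SVP this step's barrier goes from 29.1 kcal/mol to 28.2 kcal/mol: by -0.9 kcal/mol. The 78 steps of its class computed alike show -1.0 kcal/mol in the median for that change, eight of ten between -1.5 kcal/mol and -0.8 kcal/mol: this step lies inside that span. A next step of this class computed alike: its barrier at B3LYP/def2-SVP plus the class's median, give or take 0.5 kcal/mol, is what to expect at B3LYP-D3(BJ)/def2-SVP: it held in eight of ten or more of these steps. For this step the sum is 28.1 kcal/mol and the barrier at B3LYP-D3(BJ)/def2-SVP 28.2 kcal/mol: 0.1 kcal/mol apart, within the allowance.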